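In the sulfenate `C[S:9][O:1][C@H:8](c1ccco1)[C:7]#[CH:3]`, the carbon C8 carries a furan ring, one hydrogen, the oxygen O1 and the alkyne carbon C7. O1 is joined to S9, which bears a methyl group, and the alkyne ends at C3 with one hydrogen. The step is drawn as `C[S:9][O:1][C@H:8](c1ccco1)[C:7]#[CH:3]>>C[S@@:9]([CH:3]=[C:7]=[CH:8]c1ccco1)=[O:1]`. The step drawn here, read from left to right, is a [2,3]-sigmatropic rearrangement of a propargylic sulfenate to an allenyl sulfoxide. Reading the two sides, C3-S9 forms and C8-O1 breaks. C7-C8 gains double-bond character and O1-S9 rises to a double bond, while C3-C7 is a triple bond on the left and a double bond on the right. At the transition state the reacting atoms O1, S9, C3, C7 and C8 form a ring of five atoms.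

The forecaster reasoned that the lone pair and the methyl group would make S9 a willing nucleophile toward C3. It expected the furan ring to stabilise the positive charge that would build on C8 as C8-O1 stretched. Conjugation of that ring with the forming allene should lower the barrier. The forecaster thought the hydrogen on C3 would leave the approach of sulfur open. For the reaction energy, the forecaster reasoned that exchanging a weak sulfur-oxygen single bond and a carbon-oxygen bond for a strong sulfoxide bond and a carbon-sulfur bond would release much energy. The allene should take back part of that, and the forecaster expected conjugation with the furan ring and the sulfoxide to recover some of the loss.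

What follows is electronic energy at ωB97M-V/def2-TZVP on geometries from B3LYP-D3(BJ)/def2-SVP in the gas phase, with each barrier counted from the minimum at the reactant end of the path, wherever nothing else is named. For the climb to the saddle point, the calculation gives a barrier of 20.2 kcal/mol at ωB97M-V/def2-TZVP//B3LYP-D3(BJ)/def2-SVP in the gas phase, in electronic energy, above the minimum at the reactant end of the path. The blind forecast of 17.0 kcal/mol for the barrier in electronic energy above the minimum at the reactant end of the path at ωB97M-V/def2-TZVP//B3LYP-D3(BJ)/def2-SVP in the gas phase was 3.2 kcal/mol too low.

The same structures can be taken through other levels of theory: with the saddle point and the minima on both sides kept as optimised at B3LYP-D3(BJ)/def2-SVP, the barrier in electronic energy above the minimum at the reactant end of the path in the gas phase comes to 14.9 kcal/mol at B3LYP-D3(BJ)/def2-SVP, 14.5 kcal/mol at B3LYP/6-31G(d), 18.7 kcal/mol at ωB97X-D/def2-TZVP and 20.2 kcal/mol at ωB97M-V/def2-TZVP. Two comparisons start from the level that produced the geometries. Going from B3LYP-D3(BJ)/def2-SVP to B3LYP/6-31G(d)//B3LYP-D3(BJ)/def2-SVP, in electronic energy in the gas phase, moves the barrier, counted from the minimum at the reactant end of the path, by 0.4 kcal/mol: the two values count as about the same, and going from B3LYP-D3(BJ)/def2-SVP to ωB97X-D/def2-TZVP//B3LYP-D3(BJ)/def2-SVP, in electronic energy in the gas phase, raises the barrier, counted from the minimum at the reactant end of the path, by 3.8 kcal/mol.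

Continuum solvent comes last, with one solvent treated by two models. Going from the gas phase to a conductor-like polarizable continuum model of acetonitrile at B3LYP-D3(BJ)/def2-SVP, in electronic energy, moves the barrier, counted from the minimum at the reactant end of the path, by 0.5 kcal/mol: the two values count as about the same, and going from the gas phase to the SMD (solvation model based on density) continuum model of acetonitrile at B3LYP-D3(BJ)/def2-SVP, in electronic energy, moves the barrier, counted from the minimum at the reactant end of the path, by 0.4 kcal/mol: the two values count as about the same. A second solvent comes next. Going from the gas phase to a conductor-like polarizable continuum model of toluene at B3LYP-D3(BJ)/def2-SVP, in electronic energy, moves the barrier, counted from the minimum at the reactant end of the path, by 0.3 kcal/mol: the two values count as about the same, and going from the gas phase to the SMD (solvation model based on density) continuum model of toluene at B3LYP-D3(BJ)/def2-SVP, in electronic energy, moves the barrier, counted from the minimum at the reactant end of the path, by 0.0 kcal/mol: the two values count as about the same.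

The path leads to the allenyl sulfoxide `C[S@](=O)C=C=Cc1ccco1`. The step closes with a -1.0 kcal/mol reaction energy at B3LYP-D3(BJ)/def2-SVP in the gas phase, in electronic energy, between the minima at the two ends of the path. The calculation also has a -7.8 kcal/mol reaction energy at ωB97M-V/def2-TZVP//B3LYP-D3(BJ)/def2-SVP in the gas phase, in electronic energy, between the minima at the two ends of the path. The blind forecast of -20.0 kcal/mol for the reaction energy in electronic energy between the minima at the two ends of the path at ωB97M-V/def2-TZVP//B3LYP-D3(BJ)/def2-SVP in the gas phase was 12.2 kcal/mol too low.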